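`C[C:8](C)=[N+:1]=[N-:5].COC(=O)[C:6]#[N:9]`

The ring in which the bonds change holds five atoms, C8, N1, N5, N9 and C6, and the reaction as drawn is `C[C:8](C)=[N+:1]=[N-:5].COC(=O)[C:6]#[N:9]>>COC(=O)[C:6]1=[N:9][N:5]=[N:1][C:8]1(C)C`. The step drawn here, read from left to right, is a 1,3-dipolar cycloaddition of a diazo compound to a nitrile. C8 carries two methyl groups, and C6 carries the ester group. Reading the two sides of the arrow, C8-C6 forms between the two carbons, and N5-N9 forms between the end nitrogen of the diazo unit and the nitrile nitrogen. C8-N1 drops to a single bond, C6-N9 drops from a triple to a double bond, and the product is a five-membered ring with the two methyl groups still on C8.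

A chemist who plans this reaction wants one figure for the climb to the saddle point. How high is that climb? Does the figure stay put when the kind of energy changes? Which of the figures is the one to quote?

For the height of the climb, unless something else is named, an energy here is an electronic energy at ωB97M-V/def2-TZVP on geometries from B3LYP-D3(BJ)/def2-SVP in the gas phase, and a barrier is counted from the separated molecules. The saddle point here has a barrier in electronic energy above the separated molecules at ωB97M-V/def2-TZVP//B3LYP-D3(BJ)/def2-SVP in the gas phase that comes to 9.2 kcal/mol. Zero-point energy is the next term to bring in, and the same saddle point then has a barrier in electronic energy with zero-point energy above the separated molecules at ωB97M-V/def2-TZVP//B3LYP-D3(BJ)/def2-SVP in the gas phase that comes to 10.6 kcal/mol. Enthalpy comes next, and the calculation assigns a barrier in enthalpy above the separated molecules at ωB97M-V/def2-TZVP//B3LYP-D3(BJ)/def2-SVP in the gas phase that comes to 9.8 kcal/mol. Free energy follows, in its harmonic form to begin with, and here the saddle point has a barrier in free energy (harmonic, 1 atm) above the separated molecules at ωB97M-V/def2-TZVP//B3LYP-D3(BJ)/def2-SVP in the gas phase that comes to 23.0 kcal/mol. Going from electronic energy to free energy (harmonic, 1 atm) at B3LYP-D3(BJ)/def2-SVP in the gas phase raises the barrier, counted from the separated molecules, by 13.8 kcal/mol. The low modes can also be handled another way, which leaves a barrier in free energy (low modes after Grimme, 1 atm) above the separated molecules at ωB97M-V/def2-TZVP//B3LYP-D3(BJ)/def2-SVP in the gas phase that comes to 23.7 kcal/mol.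

One choice remains, the standard state. The standard state of a dissolved species is the reference concentration at which its free energy is counted. On that footing the harmonic treatment arrives at a barrier in free energy (harmonic, 1 M) above the separated molecules at ωB97M-V/def2-TZVP//B3LYP-D3(BJ)/def2-SVP in the gas phase that comes to 21.1 kcal/mol. The treatment of the low modes after Grimme arrives at a barrier in free energy (low modes after Grimme, 1 M) above the separated molecules at ωB97M-V/def2-TZVP//B3LYP-D3(BJ)/def2-SVP in the gas phase that comes to 21.9 kcal/mol.

Where does the step lead, once the ring has closed? The step shows a -18.7 kcal/mol reaction energy in electronic energy between the minima at the two ends of the path at ωB97M-V/def2-TZVP//B3LYP-D3(BJ)/def2-SVP in the gas phase. It also shows a -11.6 kcal/mol reaction energy in electronic energy between the minima at the two ends of the path at B3LYP-D3(BJ)/def2-SVP in the gas phase.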